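In `c1coc([C@@H:6]2[CH:2]=[CH:4][S:9]2)n1` the oxazole ring is attached to C6 through its carbon between oxygen and nitrogen. C6 is a member of the four-membered ring and is bonded to S9 and C2. C4, the other ring neighbour of S9, carries a hydrogen and is doubly bonded to C2. The step as drawn is `c1coc([C@@H:6]2[CH:2]=[CH:4][S:9]2)n1>>c1coc(/[CH:6]=[CH:2]/[CH:4]=[S:9])n1`. Setting the two sides against each other, S9-C6 breaks, and the four-membered ring opens to a chain of three carbons that ends in sulfur. C4-C2 drops to a single bond. S9-C4 rises to a double bond, and C2-C6 rises to a double bond. The oxazole ring stays on C6, and its own bonds are drawn alike on both sides. As drawn, from left to right, this step is a four-electron ring opening of a 2H-thiete.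

The saddle point of this step and the minima on both sides were optimised at B3LYP-D3(BJ)/def2-SVP, and each further level is a single point on those geometries. How high is the barrier to this opening? What reaction energy goes with it, and how far do the two numbers differ from level to level? The setting, unless another is named: electronic energy, B3LYP-D3(BJ)/def2-SVP, the gas phase, with a barrier measured from the reactant at its lowest located minimum. For the climb out of the four-membered ring, the calculation gives a 15.3 kcal/mol barrier above the reactant at its lowest located minimum, in electronic energy at B3LYP-D3(BJ)/def2-SVP in the gas phase. The whole step comes with a -16.0 kcal/mol reaction energy between the reactant and the product, each at its lowest located minimum, in electronic energy at B3LYP-D3(BJ)/def2-SVP in the gas phase.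

The first single point yields a 19.5 kcal/mol barrier above the reactant at its lowest located minimum, in electronic energy at PBE0-D3(BJ)/def2-SVP//B3LYP-D3(BJ)/def2-SVP in the gas phase. Set against B3LYP-D3(BJ)/def2-SVP, PBE0-D3(BJ)/def2-SVP//B3LYP-D3(BJ)/def2-SVP raises the barrier, counted from the reactant at its lowest located minimum, by 4.2 kcal/mol; both barriers are in electronic energy in the gas phase. For the whole step, this single point gives a -10.7 kcal/mol reaction energy between the reactant and the product, each at its lowest located minimum, in electronic energy at PBE0-D3(BJ)/def2-SVP//B3LYP-D3(BJ)/def2-SVP in the gas phase. The second single point yields a 22.7 kcal/mol barrier above the reactant at its lowest located minimum, in electronic energy at ωB97X-D/def2-SVP//B3LYP-D3(BJ)/def2-SVP in the gas phase. For the whole step, it gives a -9.9 kcal/mol reaction energy between the reactant and the product, each at its lowest located minimum, in electronic energy at ωB97X-D/def2-SVP//B3LYP-D3(BJ)/def2-SVP in the gas phase. Set against B3LYP-D3(BJ)/def2-SVP, ωB97X-D/def2-SVP//B3LYP-D3(BJ)/def2-SVP raises the barrier, counted from the reactant at its lowest located minimum, by 7.4 kcal/mol; both barriers are in electronic energy in the gas phase.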